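`CCC[C:3]#[N+:1][S-:7].C[Se][CH:9]=[CH2:4]`

Let us look at the groups on the reacting atoms. A propyl chain sits on C3, the methylseleno group sits on C9, and C4 is an unsubstituted terminal carbon. We write the whole thing on the board: `CCC[C:3]#[N+:1][S-:7].C[Se][CH:9]=[CH2:4]>>CCC[C:3]1=[N:1][S:7][CH2:4][C@@H:9]1[Se]C`. N1 stands between C3 and S7, with the positive formal charge on N1 and the negative one on S7. The drawn product holds a five-membered ring. C3-C9 and S7-C4 are the new bonds, C3-N1 drops from a triple to a double bond, and C9-C4 drops to a single bond. The methylseleno group ends up on the ring carbon next to the one with the propyl chain.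

The step drawn here, read from left to right, is a 1,3-dipolar cycloaddition of a nitrile sulfide to an alkene.

Before any calculation, let us follow a forecaster's reasoning. The forecaster thought of the seleno group as a pi donor, with the largest coefficient of the alkene's highest occupied orbital on C4. It reasoned that C3 should be the electrophilic site of the dipole. The forecaster concluded that joining C3 to C9 would bypass the dominant orbital pairing. It expected a somewhat higher barrier for this orientation than for the other one. The reactive, high-energy dipole should still make the step facile. For the overall energy, the forecaster expected a strongly negative value. It reasoned that the unstable, charge-separated dipole would gain much on cyclization.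

Now we need energies. The level is ωB97M-V/def2-TZVP//B3LYP-D3(BJ)/def2-SVP in the gas phase and the energies are given in electronic energy, unless something else is named; a barrier is counted from the separated molecules. The calculation gives an 8.9 kcal/mol barrier in electronic energy above the separated molecules at ωB97M-V/def2-TZVP//B3LYP-D3(BJ)/def2-SVP in the gas phase. The blind forecast of 14.0 kcal/mol for the barrier in electronic energy above the separated molecules at ωB97M-V/def2-TZVP//B3LYP-D3(BJ)/def2-SVP in the gas phase was 5.1 kcal/mol too high.

We can now walk up the ladder of energies for this one saddle point. The first rung is a 9.6 kcal/mol barrier in electronic energy with zero-point energy above the separated molecules at ωB97M-V/def2-TZVP//B3LYP-D3(BJ)/def2-SVP in the gas phase. The next rung is a 9.3 kcal/mol barrier in enthalpy above the separated molecules at ωB97M-V/def2-TZVP//B3LYP-D3(BJ)/def2-SVP in the gas phase.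

The free energy of activation is the gap in Gibbs free energy between the saddle point and the separated molecules, at a stated temperature and standard state. Its first form on our board is a 21.9 kcal/mol barrier in free energy (harmonic, 1 atm) above the separated molecules at ωB97M-V/def2-TZVP//B3LYP-D3(BJ)/def2-SVP in the gas phase. Treating the low modes differently, we write a 23.0 kcal/mol barrier in free energy (low modes after Grimme, 1 atm) above the separated molecules at ωB97M-V/def2-TZVP//B3LYP-D3(BJ)/def2-SVP in the gas phase. Changing the standard state, we write a 20.1 kcal/mol barrier in free energy (harmonic, 1 M) above the separated molecules at ωB97M-V/def2-TZVP//B3LYP-D3(BJ)/def2-SVP in the gas phase. With both changes in place, we reach a 21.1 kcal/mol barrier in free energy (low modes after Grimme, 1 M) above the separated molecules at ωB97M-V/def2-TZVP//B3LYP-D3(BJ)/def2-SVP in the gas phase.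

Now we keep the geometries and change the functional and basis set. On the geometries optimised at B3LYP-D3(BJ)/def2-SVP, the saddle point's and those of the minima on both sides, the barrier in electronic energy above the separated molecules in the gas phase comes to 4.5 kcal/mol at B3LYP-D3(BJ)/def2-SVP, 7.1 kcal/mol at B3LYP-D3(BJ)/def2-TZVP, 8.5 kcal/mol at M06-2X/6-31G(d), 6.0 kcal/mol at PBE0-D3(BJ)/def2-TZVP and 8.9 kcal/mol at ωB97M-V/def2-TZVP. We can take the shifts one at a time. In electronic energy in the gas phase, the change from B3LYP-D3(BJ)/def2-SVP to B3LYP-D3(BJ)/def2-TZVP//B3LYP-D3(BJ)/def2-SVP raises the barrier, counted from the separated molecules, by 2.5 kcal/mol. In electronic energy in the gas phase, the change from B3LYP-D3(BJ)/def2-SVP to M06-2X/6-31G(d)//B3LYP-D3(BJ)/def2-SVP raises the barrier, counted from the separated molecules, by 4.0 kcal/mol. In electronic energy in the gas phase, the change from B3LYP-D3(BJ)/def2-SVP to PBE0-D3(BJ)/def2-TZVP//B3LYP-D3(BJ)/def2-SVP raises the barrier, counted from the separated molecules, by 1.5 kcal/mol.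

Where does the step lead? The path ends with a reaction energy of -45.4 kcal/mol in electronic energy between the minima at the two ends of the path at ωB97M-V/def2-TZVP//B3LYP-D3(BJ)/def2-SVP in the gas phase. It also shows a reaction energy of -37.5 kcal/mol in electronic energy between the minima at the two ends of the path at B3LYP-D3(BJ)/def2-SVP in the gas phase. The two sides give a reaction energy of -51.2 kcal/mol in electronic energy between the separate, relaxed molecules of the two sides at ωB97M-V/def2-TZVP//B3LYP-D3(BJ)/def2-SVP in the gas phase. The blind forecast of -52.0 kcal/mol for the reaction energy in electronic energy between the separate, relaxed molecules of the two sides at ωB97M-V/def2-TZVP//B3LYP-D3(BJ)/def2-SVP in the gas phase was 0.8 kcal/mol too low, which counts as a hit.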